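Two bonds have to be made in `Cl[c:3]1o[cH:2][cH:9][cH:5]1.COC(=O)OC[CH:6]=[O:1]>>COC(=O)OC[C@H:6]1[C@@:3]2(Cl)O[C@H:2]([CH:9]=[CH:5]2)[O:1]1`: C3-C6 and C2-O1. In `Cl[c:3]1[cH:5][cH:9][cH:2]o1`, C3 carries the chlorine, and C3 and C2 are the two carbons bonded to the oxygen of the five-membered ring. In `COC(=O)OC[CH:6]=[O:1]`, C6 is the aldehyde carbon and O1 is its oxygen. Nothing leaves either molecule, and the chlorine is still on C3 in `COC(=O)OC[C@@H]1O[C@H]2C=C[C@]1(Cl)O2`.

What happens to the bonds already there? C6-O1 drops to a single bond. C3-C5 and C9-C2 drop to single bonds as well, and C5-C9 rises to a double bond.

The step drawn here, read from left to right, is a hetero-Diels-Alder reaction of a diene with a heterodienophile.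

Where does the energy of this step come from in the calculation? The saddle point and the minima on both sides were optimised at B3LYP-D3(BJ)/def2-SVP in gas phase. At the saddle point the reacting atoms C3, C5, C9, C2, O1 and C6 form a ring of six atoms, and the transition state is exo. Each further level below is a single-point energy on those structures. Two questions are open: how high is the barrier at each level, and what is the reaction energy there?

Unless something else is named, an energy here is an electronic energy at B3LYP-D3(BJ)/def2-SVP in the gas phase and a barrier is counted from the separated molecules.

How high is the barrier on the level of the geometry itself? The step has a 22.0 kcal/mol barrier in electronic energy above the separated molecules at B3LYP-D3(BJ)/def2-SVP in the gas phase. What separates the two sides? The balance comes out as a reaction energy of 2.1 kcal/mol in electronic energy between the separate, relaxed molecules of the two sides at B3LYP-D3(BJ)/def2-SVP in the gas phase.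

What does another level on the same basis set give for these structures? The saddle point now stands at a 24.3 kcal/mol barrier in electronic energy above the separated molecules at ωB97X-D/def2-SVP//B3LYP-D3(BJ)/def2-SVP in the gas phase. Here going from B3LYP-D3(BJ)/def2-SVP to ωB97X-D/def2-SVP//B3LYP-D3(BJ)/def2-SVP, in electronic energy in the gas phase, raises the barrier, counted from the separated molecules, by 2.3 kcal/mol. For the two sides, the calculation arrives at a reaction energy of -1.1 kcal/mol in electronic energy between the separate, relaxed molecules of the two sides at ωB97X-D/def2-SVP//B3LYP-D3(BJ)/def2-SVP in the gas phase.

What happens with a different basis set as well? The next level assigns the step a 23.2 kcal/mol barrier in electronic energy above the separated molecules at M06-2X/6-311+G(d,p)//B3LYP-D3(BJ)/def2-SVP in the gas phase. In this case going from B3LYP-D3(BJ)/def2-SVP to M06-2X/6-311+G(d,p)//B3LYP-D3(BJ)/def2-SVP, in electronic energy in the gas phase, raises the barrier, counted from the separated molecules, by 1.2 kcal/mol. Its balance between the two sides is a reaction energy of -1.9 kcal/mol in electronic energy between the separate, relaxed molecules of the two sides at M06-2X/6-311+G(d,p)//B3LYP-D3(BJ)/def2-SVP in the gas phase.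

One level remains, with a basis set of its own. What does it say about the same saddle point? The step carries a 24.1 kcal/mol barrier in electronic energy above the separated molecules at ωB97M-V/def2-TZVP//B3LYP-D3(BJ)/def2-SVP in the gas phase. For this level, going from B3LYP-D3(BJ)/def2-SVP to ωB97M-V/def2-TZVP//B3LYP-D3(BJ)/def2-SVP, in electronic energy in the gas phase, raises the barrier, counted from the separated molecules, by 2.1 kcal/mol. The two sides finally stand apart by a reaction energy of -1.8 kcal/mol in electronic energy between the separate, relaxed molecules of the two sides at ωB97M-V/def2-TZVP//B3LYP-D3(BJ)/def2-SVP in the gas phase.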